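Start with what sits where in `C[C:5]([O:1][C@@H:3](c1cccc([N+](=O)[O-])c1)[CH:6]=[CH2:2])=[CH2:7]>>C[C:5](=[O:1])[CH2:7][CH2:2]/[CH:6]=[CH:3]\c1cccc([N+](=O)[O-])c1`. O1 is the link between the two halves of the reactant. On one side of it stands C5, which carries a methyl group and is double-bonded to a terminal methylene, C7. On the other side stands C3, which carries one hydrogen, a phenyl ring with a nitro group in the meta position, and C6. C6 is double-bonded to a second terminal methylene, C2. In the product, the methyl group is still on C5, now a ketone carbon, and the nitro-bearing ring is still on C3.

Reading the two sides against each other: C7-C2 forms and O1-C3 breaks. C5-O1 rises to a double bond, and so does C3-C6. C7-C5 drops to a single bond, and so does C6-C2.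

As drawn, from left to right, this step is a Claisen-type [3,3]-sigmatropic rearrangement of an allyl vinyl or allyl aryl ether, sulfide or amine.

In the calculation, the reacting atoms at the saddle point form a ring of six atoms, in a chair.

The saddle point and the minima on both sides were optimised at B3LYP-D3(BJ)/def2-SVP, and every other level here is a single point on those geometries. Two things are open. How high is the barrier for this step, and how far does that number differ from level to level? And what does the reaction energy come to at each of them?

For the numbers, the level is B3LYP-D3(BJ)/def2-SVP in the gas phase, the energies are given in electronic energy and a barrier is counted from the reactant at its lowest located minimum, unless something else is named. The calculation gives a barrier that comes to 25.3 kcal/mol in electronic energy above the reactant at its lowest located minimum at B3LYP-D3(BJ)/def2-SVP in the gas phase. For the whole step, it has a reaction energy of -22.0 kcal/mol in electronic energy between the reactant and the product, each at its lowest located minimum at B3LYP-D3(BJ)/def2-SVP in the gas phase.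

Now the single points, one functional at a time and one basis set after another. The next entry comes out with a barrier that comes to 23.1 kcal/mol in electronic energy above the reactant at its lowest located minimum at B3LYP-D3(BJ)/6-31G(d)//B3LYP-D3(BJ)/def2-SVP in the gas phase. Beside it stands a reaction energy of -22.9 kcal/mol in electronic energy between the reactant and the product, each at its lowest located minimum at B3LYP-D3(BJ)/6-31G(d)//B3LYP-D3(BJ)/def2-SVP in the gas phase. Against the geometry's own level, going from B3LYP-D3(BJ)/def2-SVP to B3LYP-D3(BJ)/6-31G(d)//B3LYP-D3(BJ)/def2-SVP, in electronic energy in the gas phase, lowers the barrier, counted from the reactant at its lowest located minimum, by 2.2 kcal/mol.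

Another basis set, same functional. This single point has a barrier that comes to 24.3 kcal/mol in electronic energy above the reactant at its lowest located minimum at B3LYP-D3(BJ)/def2-TZVP//B3LYP-D3(BJ)/def2-SVP in the gas phase, and for the whole step a reaction energy of -21.7 kcal/mol in electronic energy between the reactant and the product, each at its lowest located minimum at B3LYP-D3(BJ)/def2-TZVP//B3LYP-D3(BJ)/def2-SVP in the gas phase. As for the shift, going from B3LYP-D3(BJ)/def2-SVP to B3LYP-D3(BJ)/def2-TZVP//B3LYP-D3(BJ)/def2-SVP, in electronic energy in the gas phase, moves the barrier, counted from the reactant at its lowest located minimum, by 1.0 kcal/mol: the two values count as about the same.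

Next comes M06-2X/6-31G(d), still on the same geometries. Here the step shows a barrier that comes to 31.5 kcal/mol in electronic energy above the reactant at its lowest located minimum at M06-2X/6-31G(d)//B3LYP-D3(BJ)/def2-SVP in the gas phase, and its energy balance is a reaction energy of -20.2 kcal/mol in electronic energy between the reactant and the product, each at its lowest located minimum at M06-2X/6-31G(d)//B3LYP-D3(BJ)/def2-SVP in the gas phase. For the shift, going from B3LYP-D3(BJ)/def2-SVP to M06-2X/6-31G(d)//B3LYP-D3(BJ)/def2-SVP, in electronic energy in the gas phase, raises the barrier, counted from the reactant at its lowest located minimum, by 6.2 kcal/mol.

Last entry in these notes: another basis set, same functional again. The single point arrives at a barrier that comes to 32.5 kcal/mol in electronic energy above the reactant at its lowest located minimum at M06-2X/def2-TZVP//B3LYP-D3(BJ)/def2-SVP in the gas phase. Its value for the whole step is a reaction energy of -18.8 kcal/mol in electronic energy between the reactant and the product, each at its lowest located minimum at M06-2X/def2-TZVP//B3LYP-D3(BJ)/def2-SVP in the gas phase. And the shift: going from B3LYP-D3(BJ)/def2-SVP to M06-2X/def2-TZVP//B3LYP-D3(BJ)/def2-SVP, in electronic energy in the gas phase, raises the barrier, counted from the reactant at its lowest located minimum, by 7.2 kcal/mol.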